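What happens to the barrier when the oxazol-2-yl group on the alkyne is exchanged for a difluoromethyl group?

Let us start with the drawing, before any energy. In `[CH2:7]=[N+:4]=[N-:1].c1coc([C:9]#[CH:3])n1>>c1coc([C:9]2=[CH:3][CH2:7][N:4]=[N:1]2)n1` diazomethane meets an alkyne whose carbon C9 bears the oxazol-2-yl group, while its neighbour C3 bears a hydrogen. The other member uses the alkyne `[CH:3]#[C:9]C(F)F`, with the difluoromethyl group on that same C9, and the diazomethane stays as it was. Two bonds form: C7 joins C3, and N1 joins C9. The product ring has five atoms: C9, C3, C7, N4 and N1. So the one change sits directly on an atom that gains a bond.

From these structures the forecaster reasoned that the addition would turn on how well the group at C9 could take up electron density. The difluoromethyl group was thought to pull through the bonds alone and to offer no pi system for charge at C9. The oxazol-2-yl group should conjugate with the alkyne and should spread that charge into its ring. The forecaster judged these pi effects to be stronger than the pull of two fluorines. The forecaster expected the oxazol-2-yl member to have the lower barrier, and it guessed at a clear gap between the members.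

Now the energies: the level is ωB97M-V/def2-TZVP//B3LYP-D3(BJ)/def2-SVP in the gas phase, the energies are given in electronic energy and a barrier is counted from the separated molecules, unless something else is named. The blind forecast that the oxazol-2-yl member would have the lower barrier does not hold: the barrier in electronic energy above the separated molecules at ωB97M-V/def2-TZVP//B3LYP-D3(BJ)/def2-SVP in the gas phase for the difluoromethyl member, 12.8 kcal/mol, is lower than that for the oxazol-2-yl member, 14.3 kcal/mol. On the size of the gap, the blind forecast of 2.0 kcal/mol for the gap by which the oxazol-2-yl member would lie below the other, both barriers taken in electronic energy above the separated molecules at ωB97M-V/def2-TZVP//B3LYP-D3(BJ)/def2-SVP in the gas phase, came out 3.5 kcal/mol too large. Member against member, the calculation finds that the barrier in electronic energy above the separated molecules at ωB97M-V/def2-TZVP//B3LYP-D3(BJ)/def2-SVP in the gas phase of the difluoromethyl member lies 1.5 kcal/mol below that of the oxazol-2-yl member. A second pair of barriers stands beside these: the barrier in electronic energy above the separated molecules at B3LYP-D3(BJ)/def2-SVP in the gas phase for the oxazol-2-yl member, 10.7 kcal/mol, is higher than that for the difluoromethyl member, 9.6 kcal/mol.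

Now look at each transition state, where the reacting atoms form a ring of five atoms. The changed group stands on C9. The bond to ask about next is N1-C9. In the optimised structures, N1-C9 at the transition state of the oxazol-2-yl member, 2.54 Å, is longer than that bond at the transition state of the difluoromethyl member, 2.40 Å. The other new bond joins C7 to C3, at the carbon that bears the hydrogen. There, C7-C3 at the transition state of the difluoromethyl member, 2.22 Å, is longer than that bond at the transition state of the oxazol-2-yl member, 2.15 Å.

How far have these bonds come, then? For that question, the bond orders are of Wiberg's kind, in the IAO basis, at B3LYP-D3(BJ)/def2-SVP. Taking the two forming bonds as a pair, the mean share of their change in bond order that the two forming bonds have made at the transition state of the oxazol-2-yl member, 25%, and that at the transition state of the difluoromethyl member, 25%, are about the same. Inside the oxazol-2-yl member, C7-C3 is further along than N1-C9 at the transition state of the oxazol-2-yl member. How evenly do the two bonds change? The computed measure is the synchronicity: the synchronicity at the transition state of the oxazol-2-yl member, 0.66, is smaller than that at the transition state of the difluoromethyl member, 0.77. And where on the path does the saddle point lie? The transition state is early in both members. Where the step ends, in `C1=C(c2ncco2)N=NC1` and `FC(F)C1=CCN=N1`, the calculation finds that the reaction energy in electronic energy between the separate, relaxed molecules of the two sides at ωB97M-V/def2-TZVP//B3LYP-D3(BJ)/def2-SVP in the gas phase for the oxazol-2-yl member, -59.9 kcal/mol, and that for the difluoromethyl member, -60.7 kcal/mol, are about the same.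

Does the C7-C3 distance at the transition state go along with the barrier in this pair?

In this pair the lower barrier in electronic energy above the separated molecules at ωB97M-V/def2-TZVP//B3LYP-D3(BJ)/def2-SVP in the gas phase goes with the longer C7-C3 distance at the transition state.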